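Let us write the step on the board: `C[C:6]1=[CH:2][CH:7]=[CH:3]CC1.COC(=O)[C:4]#[C:9]C>>COC(=O)[C:4]1=[C:9](C)[C@:6]2(C)CC[C@H:3]1[CH:7]=[CH:2]2`. We begin with what sits where. C6 belongs to a six-membered ring and carries a methyl group, while C3, at the other end of the diene, carries a hydrogen and has a methylene neighbour in the ring. On the alkyne, C4 carries the ester group and C9 carries a methyl group. Two bonds form, C6-C9 and C3-C4, so the two methyl-bearing carbons are joined and the ester-bearing carbon meets C3. In the drawn product C2-C7 rises to a double bond. C6-C2 drops to a single bond, and so does C7-C3. C9-C4 is drawn triple on the left and double on the right.

The step drawn here, read from left to right, is a Diels-Alder reaction with an alkyne as the dienophile. Turning an acyl group about its bond to the alkyne carbon can give more than one saddle point, and this record holds one, so its barrier is not shown to be the lowest; in a check of twelve reactions of ester and ketone alkynes (b3lyp-d3bj with def2-svp, three starts each, one group turned) two or three were found, the next about as high as the lowest on ten.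

At the saddle point the reacting atoms form a ring of six atoms. We have that saddle point and the minima on both sides optimised at B3LYP-D3(BJ)/def2-SVP in the gas phase, and every other level we discuss is a single point on those structures. Two things stay open. How high is the barrier at that level? And how far does the number differ at each of the others? For what comes, energies are given in electronic energy at B3LYP-D3(BJ)/def2-SVP in the gas phase and a barrier is counted from the separated molecules, unless something else is named.

Let us take the shifts before any barrier. We start by keeping the functional and changing the basis set. With B3LYP-D3(BJ)/def2-SVP as the reference, B3LYP-D3(BJ)/6-31G(d)//B3LYP-D3(BJ)/def2-SVP moves the barrier, counted from the separated molecules, by no more than 0.6 kcal/mol, in electronic energy in the gas phase: the two values count as about the same. Next we keep the basis set and change the functional. With B3LYP-D3(BJ)/def2-SVP as the reference, B3LYP/def2-SVP//B3LYP-D3(BJ)/def2-SVP gives a barrier, counted from the separated molecules, that is 12.1 kcal/mol higher, in electronic energy in the gas phase. Then we change both. With B3LYP-D3(BJ)/def2-SVP as the reference, B3LYP/6-31G(d)//B3LYP-D3(BJ)/def2-SVP gives a barrier, counted from the separated molecules, that is 11.6 kcal/mol higher, in electronic energy in the gas phase. Our final level has another functional and another basis set again. With B3LYP-D3(BJ)/def2-SVP as the reference, ωB97X-D/def2-TZVP//B3LYP-D3(BJ)/def2-SVP gives a barrier, counted from the separated molecules, that is 8.2 kcal/mol higher, in electronic energy in the gas phase.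

Now the barriers, in that same order. Our reference point on the board is a barrier of 16.0 kcal/mol in electronic energy above the separated molecules at B3LYP-D3(BJ)/def2-SVP in the gas phase. With the basis set changed, we write down a barrier of 15.4 kcal/mol in electronic energy above the separated molecules at B3LYP-D3(BJ)/6-31G(d)//B3LYP-D3(BJ)/def2-SVP in the gas phase. With the functional changed, the calculation gives a barrier of 28.1 kcal/mol in electronic energy above the separated molecules at B3LYP/def2-SVP//B3LYP-D3(BJ)/def2-SVP in the gas phase. Changing both brings us to a barrier of 27.6 kcal/mol in electronic energy above the separated molecules at B3LYP/6-31G(d)//B3LYP-D3(BJ)/def2-SVP in the gas phase. Beside these we place a barrier of 24.2 kcal/mol in electronic energy above the separated molecules at ωB97X-D/def2-TZVP//B3LYP-D3(BJ)/def2-SVP in the gas phase.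

One question remains: how much energy separates the two sides of the step? We go through the levels once more, and the reference has a reaction energy of -52.9 kcal/mol in electronic energy between the separate, relaxed molecules of the two sides at B3LYP-D3(BJ)/def2-SVP in the gas phase. Next on the board stands a reaction energy of -52.6 kcal/mol in electronic energy between the separate, relaxed molecules of the two sides at B3LYP-D3(BJ)/6-31G(d)//B3LYP-D3(BJ)/def2-SVP in the gas phase. Then we write a reaction energy of -41.0 kcal/mol in electronic energy between the separate, relaxed molecules of the two sides at B3LYP/def2-SVP//B3LYP-D3(BJ)/def2-SVP in the gas phase. After that comes a reaction energy of -40.7 kcal/mol in electronic energy between the separate, relaxed molecules of the two sides at B3LYP/6-31G(d)//B3LYP-D3(BJ)/def2-SVP in the gas phase. We close with a reaction energy of -50.1 kcal/mol in electronic energy between the separate, relaxed molecules of the two sides at ωB97X-D/def2-TZVP//B3LYP-D3(BJ)/def2-SVP in the gas phase.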